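Notes on one step: `[cH:11]1cc([c:5]([cH:3][c:6]1C(=O)OC)[O:9][CH2:1][CH:4]=[CH2:10])NCc1ccc(CNc2c(cc(cc2)C(=O)OC)O)cc1>>O=C(OC)[C:6]1[C@@H:3]([CH2:10][CH:4]=[CH2:1])[C:5](=[O:9])C(=C[CH:11]=1)NCc1ccc(cc1)CNc1c(cc(cc1)C(=O)OC)O`.

On seeing these structures the forecaster thought that the allyl group should shift from O9 to C3 in one pericyclic move. The change drawn is a Claisen shift of an allyl aryl ether.

What the drawing itself gives: O9 sits on the ring carbon C5 and carries the allyl chain, with C1 bonded to O9, C4 in the middle and a double bond between C4 and C10. C3 is the ring carbon next to C5 and carries a hydrogen. The ester group sits on C6, the neighbour of C3, and C11 is the next ring carbon along. The ring carbon on the other side of C5 carries the nitrogen of the amine link. The rest of the molecule, a middle benzene ring and a second ring with a hydroxy group and an ester group, holds no labelled atoms. One bond forms and one breaks as drawn: C10-C3 forms, C1-O9 breaks. In the product O9-C5 is a double bond, so C5 is a ketone carbon. C10-C4 becomes a single bond and C4-C1 rises to a double bond, so the chain hangs from C3 through C10 and C1 is now the methylene end. C6-C11 rises to a double bond, and C3 keeps its hydrogen.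

Back to the forecast. The forecaster reasoned that the step would have to pay for losing the aromatic ring. It judged that the substituents would act only modestly, since they stand off the reacting atoms. The ester group might slightly stabilise the new ring through conjugation. The forecaster expected a barrier close to that of the parent ether. It pictured a somewhat dissociative transition state, with C1-O9 stretched well beyond its normal length. The forecaster expected the forming C10-C3 bond to be a little longer than C1-O9, because bond breaking should outpace bond formation and the ring carbon should be a reluctant partner.

Now the calculation. For the energies, barriers count from the path's first minimum, in gas-phase electronic energy, where nothing else is named. The origin of both energies and geometries is a neural network potential, OrbMol v2.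

This step carries a barrier that comes to 35.5 kcal/mol. The blind guess of 36.0 kcal/mol for the barrier turned out 0.5 kcal/mol too high. As for the balance of the step, the computation gives an 8.3 kcal/mol reaction energy from the first minimum to the last. The path was traced from a single initial conformer.

The bond orders are Wiberg values, from GFN2-xTB. How far have the bonds come? For the two bonds that form and break, the calculation returns C10-C3 with a bond order of 0.37 at the saddle and C1-O9 with a bond order of 0.33. The two ring bonds at C3 appear as C5-C3 with a bond order of 1.22 and C3-C6 with a bond order of 1.21. The bond from C5 to oxygen and the ring bond at C11 show O9-C5 with a bond order of 1.43 and C6-C11 with a bond order of 1.50. In the allyl chain there is C4-C1 with a bond order of 1.48 and C10-C4 with a bond order of 1.45.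

Now the distances themselves. The new carbon-carbon bond has a C10-C3 separation of 1.56 Å at the end of the path and a C10-C3 distance of 2.13 Å at the transition state. The forecast of 2.35 Å for C10-C3 proved 0.22 Å too long. The ether bond, for its part, has a C1-O9 length of 1.44 Å at the reactant end and a C1-O9 distance of 2.04 Å in the transition structure. The forecast of 2.20 Å for C1-O9 came out 0.16 Å too long. The potential was fitted to ωB97M-V/def2-TZVPD. The energy of the saddle point was lowered by three tenths of a kcal/mol, a shift fitted to DFT on similar steps.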